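The step to discuss is `CC(=O)[C:8]1=[CH:1][CH2:3][S:6][CH:7]=[CH:5]1>>CC(=O)/[C:8]([CH:1]=[CH2:3])=[CH:5]/[CH:7]=[S:6]`. The reactant is a six-membered ring with one sulfur atom. S6 is bonded to the methylene carbon C3 and to C7, and C3 is bonded to C1. C3 bears two hydrogens and no other group. The one substituent on the ring is an acetyl group, and it stands on C8, which belongs to neither end of the breaking bond. Comparing the two sides, S6-C3 breaks. C1-C8 drops to a single bond and C3-C1 rises to a double bond. C5-C7 drops to a single bond, C8-C5 rises to a double bond, and S6-C7 rises to a double bond. The product keeps the acetyl group on C8, in an open chain with a methylene end at C3 and a thiocarbonyl end at C7.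

The step drawn here, read from left to right, is a six-electron ring opening of a 2H-thiopyran, in which the bond from sulfur to the saturated ring carbon breaks, to an open-chain thiocarbonyl compound with a cis middle double bond.

The drawing fixes these bond changes and leaves open the height of the climb and the position of the end point. The forecaster reasoned that the unsubstituted methylene at C3 should offer no group to ease the cleavage. The forecaster reasoned that sulfur should make the breaking bond long and weak. The forecaster expected the acetyl group to stabilize the transition state and the product by extending conjugation. The forecaster argued that losing a strong carbon-sulfur single bond for a weak thiocarbonyl pi bond should leave the open form above the ring in energy.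

One saddle point can be quoted in several kinds of energy. As a convention, the level is ωB97M-V/def2-TZVP//B3LYP-D3(BJ)/def2-SVP in the gas phase, the energies are given in electronic energy and a barrier is counted from the reactant at its lowest located minimum, unless something else is named. The calculation assigns the step a barrier of 33.6 kcal/mol above the reactant at its lowest located minimum, in electronic energy at ωB97M-V/def2-TZVP//B3LYP-D3(BJ)/def2-SVP in the gas phase. On the height of this saddle point, the blind forecast of 31.0 kcal/mol for the barrier in electronic energy above the reactant at its lowest located minimum at ωB97M-V/def2-TZVP//B3LYP-D3(BJ)/def2-SVP in the gas phase was 2.6 kcal/mol too low.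

The next kind of energy brings in the vibrations, and the step then has a barrier of 32.2 kcal/mol above the reactant at its lowest located minimum, in electronic energy with zero-point energy at ωB97M-V/def2-TZVP//B3LYP-D3(BJ)/def2-SVP in the gas phase. The enthalpy follows, with a barrier of 32.2 kcal/mol above the reactant at its lowest located minimum, in enthalpy at ωB97M-V/def2-TZVP//B3LYP-D3(BJ)/def2-SVP in the gas phase.

The free energy of activation is the Gibbs free energy of the saddle point minus that of the reactant, the quantity that governs the rate of the step. The harmonic treatment yields a barrier of 32.1 kcal/mol above the reactant at its lowest located minimum, in free energy (harmonic, 1 atm) at ωB97M-V/def2-TZVP//B3LYP-D3(BJ)/def2-SVP in the gas phase. Going from electronic energy to free energy (harmonic, 1 atm) at B3LYP-D3(BJ)/def2-SVP in the gas phase lowers the barrier, counted from the reactant at its lowest located minimum, by 1.5 kcal/mol. The treatment of the low modes comes next, with a barrier of 32.1 kcal/mol above the reactant at its lowest located minimum, in free energy (low modes after Grimme, 1 atm) at ωB97M-V/def2-TZVP//B3LYP-D3(BJ)/def2-SVP in the gas phase. A change of standard state yields a barrier of 32.1 kcal/mol above the reactant at its lowest located minimum, in free energy (harmonic, 1 M) at ωB97M-V/def2-TZVP//B3LYP-D3(BJ)/def2-SVP in the gas phase. Both choices combined yield a barrier of 32.1 kcal/mol above the reactant at its lowest located minimum, in free energy (low modes after Grimme, 1 M) at ωB97M-V/def2-TZVP//B3LYP-D3(BJ)/def2-SVP in the gas phase.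

The path ends with a 29.1 kcal/mol reaction energy between the minima at the two ends of the path, in electronic energy at ωB97M-V/def2-TZVP//B3LYP-D3(BJ)/def2-SVP in the gas phase. The geometry method has a 23.6 kcal/mol reaction energy between the minima at the two ends of the path, in electronic energy at B3LYP-D3(BJ)/def2-SVP in the gas phase. The open chain shows a 23.6 kcal/mol reaction energy between the reactant and the product, each at its lowest located minimum, in electronic energy at ωB97M-V/def2-TZVP//B3LYP-D3(BJ)/def2-SVP in the gas phase. The blind forecast of 12.0 kcal/mol for the reaction energy in electronic energy between the reactant and the product, each at its lowest located minimum at ωB97M-V/def2-TZVP//B3LYP-D3(BJ)/def2-SVP in the gas phase was 11.6 kcal/mol too low.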